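The ring to keep in mind has six reacting atoms at the saddle point, and they come from this reaction: `C1C[C:3](=[CH2:9])[C:7]1=[CH2:8].CC[C:6](C)=[S:2]>>CC[C@@:6]1(C)[CH2:8][C:7]2=[C:3](CC2)[CH2:9][S:2]1`. The step drawn here, read from left to right, is a hetero-Diels-Alder reaction of a diene with a thiocarbonyl compound. The diene, `[CH2:8]=[C:7]1CC[C:3]1=[CH2:9]`, is a four-membered carbocycle with neighbouring ring carbons C3 and C7, each carrying an exocyclic methylene: C9 on C3, C8 on C7. The two remaining ring carbons are plain methylene groups. The thiocarbonyl compound, `CC[C:6](C)=[S:2]`, has its carbon C6 doubly bonded to sulfur S2, and C6 also bears a methyl and an ethyl group. Two bonds form: C8-C6 joins one diene end to the thiocarbonyl carbon, and C9-S2 joins the other end to sulfur. C6-S2 drops to a single bond, as do C8-C7 and C3-C9, and C7-C3 rises to a double bond. New in the product, `CC[C@@:6]1(C)[CH2:8][C:7]2=[C:3](CC2)[CH2:9][S:2]1`, is a six-membered ring holding one sulfur, fused to the four-membered ring at that double bond; C6 is now a stereocentre bearing methyl, ethyl, C8 and S2. The two barriers told here count from the separated molecules; in this class two molecules meet at the saddle point; all at B3LYP-D3(BJ)/def2-SVP in the gas phase, the geometries and harmonic frequencies too. Zero-point energy is what a molecule's vibrations keep at absolute zero; a barrier takes in its change from starting point to saddle point. With zero-point energy the barrier of this step reads 7.9 kcal/mol, in electronic energy 6.2 kcal/mol: they differ by the correction, +1.7 kcal/mol. Over 148 counted steps of the class: a median correction of +1.4 kcal/mol, +0.9 kcal/mol to +1.8 kcal/mol for four in five; this step's correction lies inside that range. On a further step of the class add 1.4 kcal/mol to the electronic barrier and keep a margin of 0.5 kcal/mol: that held in at least four of five counted steps. 6.2 kcal/mol plus 1.4 kcal/mol makes 7.6 kcal/mol; computed: 7.9 kcal/mol; the gap, 0.3 kcal/mol, lies inside the margin.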